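`CCC[C:7]#[C:5][CH2:1][O:4][S:9]c1ccccc1`

What actually changes between the two sides of this step, and how do I read the figures that come with it?

Begin with the ring of five atoms in which the bonds change at the transition state, C1, O4, S9, C7 and C5, and keep the drawing beside it: `CCC[C:7]#[C:5][CH2:1][O:4][S:9]c1ccccc1>>CCC[C:7](=[C:5]=[CH2:1])[S@@:9](c1ccccc1)=[O:4]`. As drawn, from left to right, this step is a [2,3]-sigmatropic rearrangement of a propargylic sulfenate to an allenyl sulfoxide. Take the left side slowly. It is a single molecule, `CCC[C:7]#[C:5][CH2:1][O:4][S:9]c1ccccc1`, in which the oxygen O4 links the methylene carbon C1 to the sulfur S9, and C1 is attached to the alkyne unit C5 and C7. The right side is a single molecule as well, `[CH2:1]=[C:5]=[C:7](CCC)[S@:9](=[O:4])c1ccccc1`: an allene whose three carbons run C1, C5, C7, with the sulfoxide sulfur S9 attached at C7. Now compare the two drawings bond by bond. The new bond on the product side is C7-S9, between the alkyne carbon at the end of the propyl chain and the sulfur. The bond that is gone is C1-O4. C5-C1 rises to a double bond. C7-C5, triple on the left, is drawn double on the right. O4-S9 rises to a double bond. Beyond the atoms of the ring, a propyl group sits on C7, a phenyl ring sits on S9, and C1 is a methylene end. S9 is drawn with a defined configuration in the product.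

Energies, geometries and harmonic frequencies alike come from B3LYP-D3(BJ)/def2-SVP, gas phase; each reaction energy is the difference between the reactant and the product, each at its lowest located minimum: what the product side has, less what the reactant side has; in this class one molecule becomes another. The electronic reaction energy of this step, 8.6 kcal/mol, becomes 7.4 kcal/mol with zero-point energy: the correction amounts to -1.2 kcal/mol. Zero-point energy is what vibrations hold even at absolute zero; the number of molecules stays the same, so no free motion is traded for vibration: the correction comes from vibrations that have grown stiffer or softer. Across all classes, over 14,077 computed steps in which one molecule becomes another (none larger than 26 non-hydrogen atoms), around a median of 0.0 kcal/mol, four in five of the corrections lie from -0.9 kcal/mol to +1.8 kcal/mol; so a step of no known class is estimated by its electronic reaction energy unchanged, with 1.8 kcal/mol as the margin. Counting this class alone, 89 steps give a median correction of -1.0 kcal/mol, four in five between -1.2 kcal/mol and -0.4 kcal/mol; the step told here stands at the lower end of that range. With the class known, take 1.0 kcal/mol off a further step's electronic reaction energy to get the one with zero-point energy, with a margin of 0.6 kcal/mol, that range's farthest reach from its median; the margins told here describe the correction's spread, not the reaction energy's accuracy. Worked on this step, the rule by the count of molecules keeps 8.6 kcal/mol; computed: 7.4 kcal/mol; 1.2 kcal/mol apart, inside the count's margin of 1.8 kcal/mol. With the class known, 8.6 kcal/mol less 1.0 kcal/mol comes to 7.6 kcal/mol, which leaves 0.2 kcal/mol to the computed 7.4 kcal/mol, inside the class's margin of 0.6 kcal/mol; here the class's rule comes nearer. The def2-SVP basis is too small for the bonds of oxidised sulfur. On the same geometries the more reliable ωB97M-V/def2-TZVP gives this step an electronic reaction energy of +0.3 kcal/mol. By experiment this kind of rearrangement runs downhill, even where a calculation makes it uphill: in solution, propargylic sulfenates as a rule turn wholly into the allenyl sulfoxides.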